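Question: how high is the barrier of the cycloaddition `Cl/[CH:7]=[CH:1]\[CH:4]=[CH2:8].O=C1C=CC(=O)[CH:9]=[C:6]1F>>O=C1C=CC(=O)[C@@H:9]2[CH2:8][CH:4]=[CH:1][C@@H:7](Cl)[C@:6]12F` at each of the levels applied to it, given one set of optimised structures?

Start from the structures as drawn. The diene `[CH2:8]=[CH:4]/[CH:1]=[CH:7]\Cl` is a chain of four carbon atoms, C7, C1, C4 and C8. C7 bears the chlorine atom, and C8 is an unsubstituted methylene end. The partner `O=C1C=CC(=O)[C:6](F)=[CH:9]1` is a six-membered ring with two carbonyl groups. Its reacting double bond is C9-C6. C6 bears the fluorine atom, C9 bears a hydrogen atom, and each of the two is attached to one carbonyl carbon. The other double bond of that ring carries only hydrogen atoms and takes no part in the step.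

Two bonds form: C8-C9 is a new bond from the methylene end, and C7-C6 is a new bond that links the carbon with chlorine to the carbon with fluorine. Within the diene, C8-C4 drops to a single bond, C1-C7 drops to a single bond, and C4-C1 rises to a double bond. In the other partner, C9-C6 drops to a single bond. The product is `O=C1C=CC(=O)[C@@]2(F)[C@H](Cl)C=CC[C@@H]12`, with a new six-membered ring fused to the old one. At the saddle point the reacting atoms form a ring of six atoms, and its shape is endo.

The saddle point and the minima on both sides were optimised at B3LYP-D3(BJ)/def2-SVP; every other level is a single point on those structures. What does each level give for the barrier? What does each give for the reaction energy? And by how much does each of the other levels differ from the geometry's own?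

As a convention, energies are given in electronic energy at B3LYP-D3(BJ)/def2-SVP in the gas phase, unless something else is named, and a barrier is counted from the separated molecules. For the barrier, the barrier in electronic energy above the separated molecules in the gas phase, always with the saddle point and the minima on both sides as optimised at B3LYP-D3(BJ)/def2-SVP, comes to 15.2 kcal/mol at B3LYP-D3(BJ)/def2-SVP, 20.0 kcal/mol at B3LYP-D3(BJ)/def2-TZVP and 18.6 kcal/mol at M06-2X/6-31G(d).

Next come the reaction energies. The geometry's own level yields a reaction energy in electronic energy between the separate, relaxed molecules of the two sides at B3LYP-D3(BJ)/def2-SVP in the gas phase that comes to -40.8 kcal/mol. With the second basis set the calculation finds a reaction energy in electronic energy between the separate, relaxed molecules of the two sides at B3LYP-D3(BJ)/def2-TZVP//B3LYP-D3(BJ)/def2-SVP in the gas phase that comes to -32.5 kcal/mol. The third level has a reaction energy in electronic energy between the separate, relaxed molecules of the two sides at M06-2X/6-31G(d)//B3LYP-D3(BJ)/def2-SVP in the gas phase that comes to -47.0 kcal/mol.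

Now the shifts of the barrier, in the same order of levels. Set against B3LYP-D3(BJ)/def2-SVP, B3LYP-D3(BJ)/def2-TZVP//B3LYP-D3(BJ)/def2-SVP raises the barrier, counted from the separated molecules, by 4.7 kcal/mol, both in electronic energy in the gas phase. Set against B3LYP-D3(BJ)/def2-SVP, M06-2X/6-31G(d)//B3LYP-D3(BJ)/def2-SVP raises the barrier, counted from the separated molecules, by 3.3 kcal/mol, both in electronic energy in the gas phase. Outside that comparison, ωB97M-V/def2-TZVP, which benchmarks usually find more accurate, gives this step a barrier of 22.9 kcal/mol and a reaction energy of -43.4 kcal/mol on the same geometries.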